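Which groups sit on or next to the reacting atoms can be read from the labelled reaction itself: `C[C@:2]12[C@@H]([N+](=O)[O-])[C@H](C(F)(F)F)[C@H:6]([N:1]=[N:4]1)[N:7]=[N:3]2>>C[C:2]1=[N:4][N:1]=[CH:6][C@@H](C(F)(F)F)[C@@H]1[N+](=O)[O-].[N:7]#[N:3]`. The reactant is a bicyclic structure of eight ring atoms, in which C2 and C6 are the two bridgeheads and three bridges of two atoms each join them. C2 carries a methyl group and C6 carries a hydrogen atom. One bridge is the doubly bonded nitrogen pair N4 and N1, with N4 on C2 and N1 on C6. A second bridge is the doubly bonded pair N3 and N7, with N3 on C2 and N7 on C6. The third bridge consists of two saturated carbons that carry no labels: the one joined to C2 bears the nitro group, and the one joined to C6 bears the trifluoromethyl group. Neither of these groups stands on a labelled atom; each stands on a carbon next to a bridgehead. Any two of the three bridges, with C2 and C6, make up a six-membered ring.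

The product side shows what has to happen. N3 and N7 leave as molecular nitrogen, `[N:7]#[N:3]`, and what stays is the six-membered ring `C[C:2]1=[N:4][N:1]=[CH:6][C@@H](C(F)(F)F)[C@@H]1[N+](=O)[O-]`. Two bonds break, C2-N3 and N7-C6, and the drawn reaction forms no bond between atoms that were unbonded. C2-N4 rises to a double bond, and C6-N1 rises to a double bond. N1-N4 drops to a single bond, so N4 and N1 stay joined in the ring, now between two carbon-nitrogen double bonds. N3-N7 becomes the triple bond of the departing molecule. C2 keeps its methyl group and C6 keeps its hydrogen atom, and neither remains a stereocentre as drawn. The carbons bearing the nitro and trifluoromethyl groups stay stereocentres, and none of their bonds stands among those that change. The drawn equation names these bonds and leaves open the height of the barrier.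

No structure was relaxed in a solvent: each number there rests on single points at the gas-phase geometries and is set against the gas phase; energies are electronic, at B3LYP-D3(BJ)/def2-SVP, the barrier counted from the minimum at the reactant end of the path; 0.5 kcal/mol or less counts as about the same. The calculation finds a barrier of 8.1 kcal/mol in the gas phase. In the conductor-like model acetonitrile raises the barrier by 0.4 kcal/mol and toluene raises it by 0.3 kcal/mol: both count as about the same as in the gas phase. In SMD acetonitrile raises the barrier by 0.8 kcal/mol and toluene raises it by 0.4 kcal/mol: the second counts as about the same as in the gas phase. The conductor-like model and SMD lie within 0.5 kcal/mol of each other in the barrier, for each solvent. By charge is meant the IAO charge. The labelled atoms are, as drawn, the bridgehead carbons C2 and C6 and the ring nitrogens N1, N3, N4 and N7, and at them C2-N3 and N7-C6 break, C2-N4 and C6-N1 rise to double bonds, N1-N4 drops to a single bond and N3-N7 becomes a triple bond. At the transition state the labelled atoms bear about as much charge, signs aside, as at the reactant end of the path. Take 100 steps computed alike whose labelled atoms bear about as much charge, signs aside, at the transition state: acetonitrile in the conductor-like model lowers the barrier in 51 of them, leaves it about the same in 33 and raises it in 16; this step is among the 33 with about the same barrier; in SMD acetonitrile raises this step's barrier.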